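`C[C:7]1=[C:8](c2c(F)c(F)c(F)c(F)c2F)[CH2:9][O:3][S@:5](=O)[CH2:4]1>>C[C:7]([C:8](c1c(F)c(F)c(F)c(F)c1F)=[CH2:9])=[CH2:4].O=[S:5]=[O:3]`

`C[C:7]1=[C:8](c2ccc(C(F)(F)F)cc2)[CH2:9][O:3][S@@:5](=O)[CH2:4]1>>C[C:7]([C:8](c1ccc(C(F)(F)F)cc1)=[CH2:9])=[CH2:4].O=[S:5]=[O:3]`

Each of the two reactions drawn here, read from left to right, is a retro-hetero-Diels-Alder loss of sulfur dioxide from a sultine to a diene.

One change separates the two: the aryl group on C8 is pentafluorophenyl in the pentafluorophenyl member and 4-(trifluoromethyl)phenyl in the 4-(trifluoromethyl)phenyl member. In the pentafluorophenyl group, fluorine occupies all five free ring positions. In the 4-(trifluoromethyl)phenyl group, a trifluoromethyl group stands opposite the point of attachment and the other four ring positions carry hydrogen.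

The rest of these notes serves both members. Each reactant is a six-membered ring, running S5, C4, C7, C8, C9, O3 and back to S5. S5 carries a further oxygen by a double bond, C7 and C8 share the ring double bond, C7 carries a methyl group, and C4 and C9 are methylene carbons.

Two bonds break: C4-S5 and C9-O3. No bond forms between atoms that were apart. C4-C7 rises to a double bond, and so does C8-C9. C7-C8 drops to a single bond. O3-S5 rises to a double bond.

The aryl group therefore sits on an atom that keeps all three of its neighbours, right next to C9, one end of the breaking C9-O3.

The products are sulfur dioxide, which holds S5, O3 and the further oxygen, and a diene with methylene ends C4 and C9, the methyl group on C7 and the aryl group on C8.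

For either member a barrier is the height above the reactant at its lowest located minimum; two barriers that lie 1.0 kcal/mol or less apart count as too close to call; all barriers here are electronic energies from one level, B3LYP-D3(BJ)/def2-SVP; one set of geometries, from the gas phase, serves both media.

The barriers in the gas phase are 20.5 kcal/mol for the pentafluorophenyl member and 17.9 kcal/mol for the 4-(trifluoromethyl)phenyl member: the 4-(trifluoromethyl)phenyl member has the lower one, by 2.6 kcal/mol.

The pentafluorophenyl member's barrier stands at 20.6 kcal/mol and the 4-(trifluoromethyl)phenyl member's at 18.3 kcal/mol in a conductor-like polarizable continuum model of toluene; between the two lies a gap of 2.3 kcal/mol, the 4-(trifluoromethyl)phenyl member being the lower.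

Between the gas phase and the conductor-like model of toluene the two barriers move by +0.1 kcal/mol (the pentafluorophenyl member) and +0.4 kcal/mol (the 4-(trifluoromethyl)phenyl member); the gap, the 4-(trifluoromethyl)phenyl member's barrier less the pentafluorophenyl member's, goes from -2.6 kcal/mol to -2.3 kcal/mol: a move of 0.3 kcal/mol.

Over 240 counted pairs, made of 221 reactions of this class, a gap moves by 0.2 kcal/mol in the median where a barrier moves by 0.3 kcal/mol (sizes alone), and by 0.4 kcal/mol or less in eight pairs of ten; among the 117 pairs with a called gap in the gas phase the order is the same in the conductor-like model of toluene for 112, the other way round for none and too close to call for 5; this pair is among those counted.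

For a further pair of this class, the estimate of the gap in the conductor-like model of toluene is the gap in the gas phase, to within 0.4 kcal/mol in eight cases of ten; a barrier by itself moves by 0.3 kcal/mol in the median, more than a gap (0.2 kcal/mol) but less than twice as far; how true the continuum model is lies outside these numbers.

With 0.3 kcal/mol, the move of this pair's gap lies within the 0.4 kcal/mol that eight of ten keep; the order of the two holds, with the 4-(trifluoromethyl)phenyl member the lower in the gas phase as in the conductor-like model of toluene.

How often such an estimate holds was counted on some computed cases of the class; for further cases it may hold less often.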